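`[CH:8]#[N+:2][NH-:9].COC[C:6](C(=O)OC)=[CH2:3]`

Ring to keep in mind: five reacting atoms at the saddle point, going round as C8, N2, N9, C6, C3 and back to C8. The reaction as drawn: `[CH:8]#[N+:2][NH-:9].COC[C:6](C(=O)OC)=[CH2:3]>>COC[C@:6]1(C(=O)OC)[NH:9][N:2]=[CH:8][CH2:3]1`. The step drawn here, read from left to right, is a 1,3-dipolar cycloaddition of a nitrile imine to an alkene.

Now the partners, one at a time. The nitrile imine is `[CH:8]#[N+:2][NH-:9]`, a chain of three heavy atoms, C8, N2 and N9. C8 carries one hydrogen and is joined to N2 by a triple bond. N2 bears the formal positive charge and has no hydrogen. N9 bears the formal negative charge and one hydrogen, and a single bond joins it to N2. No other group sits on this chain, so its two ends, C8 and N9, are open to a new partner.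

The alkene is `[CH2:3]=[C:6](COC)C(=O)OC`, with its double bond between C3 and C6. C3 is a plain methylene end with two hydrogens. C6 has no hydrogen and carries two groups: a methoxymethyl group, joined through its methylene carbon, and a methyl ester group, joined through its carbonyl carbon. Every substituent of this alkene therefore sits on C6, and none on C3.

Next, the product, `COC[C@@:6]1(C(=O)OC)[CH2:3][CH:8]=[N:2][NH:9]1`. Reading its labels, C8 is now bonded to C3, and N9 to C6. So two bonds form: C8-C3, a new carbon-carbon bond, and N9-C6, a new nitrogen-carbon bond. The substituted alkene carbon ends up on nitrogen, and the methylene end ends up on carbon. No bond breaks outright. C8-N2 drops to a double bond, and C3-C6 drops to a single bond. N2-N9 is drawn as a single bond on both sides.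

Checking each atom in the product: C6 now has four non-hydrogen neighbours, namely N9, C3, the methoxymethyl group and the ester group, and it is drawn with a defined configuration. C3 is a methylene between C6 and C8. C8 keeps its hydrogen, and N9 keeps its hydrogen too. The formal charges on N2 and N9 are gone, and both groups on C6 are carried through unchanged.

Counted from the complex of the two partners, the energies are electronic, at B3LYP-D3(BJ)/def2-SVP in the gas phase; how far a bond has come is measured by the share made of its change in Wiberg bond order from end to end of the path. The step has a barrier of 4.0 kcal/mol and a reaction energy of -57.1 kcal/mol. At the saddle point C8-C3 measures 2.28 Å (bond order 0.27) and N9-C6 measures 2.55 Å (bond order 0.15). There the two forming bonds have come 20% of their way on the mean; in its class, 273 steps computed alike, the median is 23% and eight of ten lie between 19% and 26%: this step lies at the lower edge of that span, within a point of its end. These steps split at their median reaction energy, -56.0 kcal/mol: the more downhill half has its saddle points at a median of 22%, the other half at 25%: in this class the bonds have come less far at the saddle points of the more downhill steps; this step is of the more downhill half. Beside two other classes computed alike, from the most downhill on, each with its median reaction energy and the median of how far the bonds have come at its saddle points: this step's class, 273 steps: -56.0 kcal/mol, 23%; a [2+2] cycloaddition of a ketene with an alkene to a cyclobutanone, 53 steps: -28.4 kcal/mol, 41%; a 1,3-dipolar cycloaddition of nitrous oxide to an alkene, 71 steps: +0.9 kcal/mol, 42%. In this step's class the bonds have come within 4 points of the class's median in eight of ten or more of the steps: so much to allow for on a next step of the class; less far the more downhill that next step is. At the more reliable ωB97M-V/def2-TZVP the median reaction energy for the 1,3-dipolar cycloaddition of nitrous oxide to an alkene would be about -5 kcal/mol in place of +0.9 kcal/mol, so over half of the steps counted for it are downhill, not uphill.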